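How would you work out the barrier of this step, and where the hydrogens stand at its transition state?

A blind forecast makes a good way in, so let us begin with one. The forecaster saw the structures, the bonds that change, the level and the medium, and it saw no number of the calculation. Here is the reaction as drawn: `[C@]1(O)([C@@]([O-:2])(OCC(F)(F)F)[NH2+:3]CCC)C[C@H](O)[C@H](O1)[C@@H](NC(=O)C)[C@@H]([C@@H](CO)O)O.c1cc[nH:4][c:9](c1)=[O:1]>>C1[C@@H]([C@@H]([C@@H](NC(=O)C)[C@H](O)[C@@H](CO)O)O[C@@]1([C@]([NH:3]CCC)(OCC(F)(F)F)[OH:2])O)O.[OH:1][c:9]1cccc[n:4]1`

The drawing shows a proton relay via 2-pyridone which converts a zwitterionic tetrahedral adduct into the neutral form.

Read the labels with care before reasoning about anything. In the substrate, N3 carries H3 and a positive charge, and O2 carries a negative charge. Both of these atoms sit on one carbon. In the pyridone, H4 sits on the ring nitrogen N4, and O1 is doubly bonded to C9. Two bonds form, O2-H4 and H3-O1. Two break, N3-H3 and N4-H4. In the drawn product, O1-C9 becomes single. Two protons are in play, and each has a bond it gives up and a bond it gains.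

The forecaster argued that an ammonium centre beside an alkoxide would be very unfavourable in the gas phase. It reasoned that neutralising the pair should release a great deal of energy. It judged the cost of turning the pyridone into its hydroxy tautomer to be small by comparison. The forecaster concluded that the barrier should mostly reflect reorganisation of the tightly held partners. It thought that the pyridone and the protonated alkoxide should have similar acidities. It expected H4 to lie close to the midpoint between N4 and O2, slightly nearer N4. It guessed one figure for the barrier and one length each for N4-H4 and O2-H4.

Now to the calculation.

The energies and coordinates were produced by OrbMol v2, a neural network potential.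

For the energies, the measure is gas-phase electronic energy, from the path's first minimum; at the reactant end the molecules lie together as a single complex.

The calculation arrives at a barrier that comes to 5.4 kcal/mol. The blind guess of 2.5 kcal/mol for the barrier turned out 2.9 kcal/mol too low. Set beside it stands a reaction energy that comes to -1.6 kcal/mol from start to end of the path, the products staying together as one complex. At this level, and measured between these complexes, the step releases less energy than the forecaster expected. The barrier is counted from one conformer and arrangement of the partners, and a lower one may exist.

Next, the geometry, picture by picture. In the reactant the two bonds that break show N3-H3 of length 1.05 Å at the start of the path and N4-H4 measuring 1.05 Å at the reactant end. In the product the two new bonds show an O2-H4 separation of 0.99 Å at the path's product end and H3-O1 measuring 1.00 Å at the end of the path.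

Now take the proton H3 in the picture between them, where the computed structure has an N3-H3 separation of 1.12 Å at the saddle and H3-O1 measuring 1.45 Å in the transition structure. The Wiberg bond orders were computed with GFN2-xTB. For this same proton the saddle point carries a bond order of 0.66 for N3-H3 at the saddle point and a bond order of 0.22 for H3-O1. The carbon-oxygen bond of the pyridone comes out with a bond order of 1.36 for O1-C9.

That leaves H4, the proton the forecaster gave lengths for. On the side of O2, the saddle point has a bond order of 0.55 for O2-H4 with O2-H4 measuring 1.11 Å in the transition structure. The guess of 1.27 Å for O2-H4 ended up 0.16 Å too long. On the side of N4, the computed structure has a bond order of 0.31 for N4-H4 with N4-H4 at 1.40 Å at the saddle point. The forecast of 1.22 Å for N4-H4 was 0.18 Å too short. The potential was fitted to ωB97M-V/def2-TZVPD. The energy of the saddle point was lowered by three tenths of a kcal/mol, to agree with DFT on similar steps. Zero-point energy is left out of the electronic energies, while a hydrogen moves in this step.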